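One bond has to be made in `CN(C)/[CH:1]=[CH:4]/[CH:3]=[CH:6]\[CH:9]=[CH2:8]>>CN(C)[C@@H:1]1[CH2:8][CH:9]=[CH:6][CH:3]=[CH:4]1`, and that bond is C8-C1. None has to be broken outright, while five others change their order: C9-C6, C3-C4, C8-C9, C6-C3 and C4-C1.

The step drawn here, read from left to right, is a 6 pi electrocyclic ring closure.

What is the starting molecule? It is an open chain of six carbons, running C1, C4, C3, C6, C9, C8. Three double bonds lie along this chain, at C4-C1, C6-C3 and C8-C9. The two links between them, C3-C4 and C9-C6, are drawn as single bonds.

What sits at the atoms of the chain? C1 bears a dimethylamino group and one hydrogen, and the nitrogen of that group is the only atom in the molecule outside carbon and hydrogen. C8 is a methylene end with two hydrogens. C4, C3, C6 and C9 bear one hydrogen each.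

How are the double bonds drawn? Across C6-C3 the chain is cis, with C4 and C9 on one side. Across C4-C1 the nitrogen and C3 are trans.

What happens to each bond? The two ends of the chain join, and the new bond C8-C1 forms. C4-C1 drops to a single bond. C6-C3 drops to a single bond. C8-C9 drops to a single bond. C3-C4 rises to a double bond. C9-C6 rises to a double bond.

What is new in the product? It has a six-membered carbon ring, closed by C8-C1. C1 is now a ring carbon bearing the dimethylamino group and one hydrogen, and it is a stereocentre as drawn. C8 keeps its two hydrogens as a methylene group of the ring.

B3LYP-D3(BJ)/def2-SVP for energies, geometries and harmonic frequencies alike, an ideal gas at 298.15 K and 1 atm; in this class one molecule passes through the saddle point, and barriers count from the reactant at its lowest located minimum.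

The Gibbs free energy of activation is the electronic barrier plus the changes in zero-point energy and thermal enthalpy, plus the entropy term, which is minus the temperature times the change in entropy.

The barrier goes from 27.4 kcal/mol in electronic energy to 28.0 kcal/mol in free energy: by +0.6 kcal/mol.

One molecule keeps its translation and nearly all its rotation: the entropy term alone comes to +1.7 kcal/mol.

173 reactions of the class are counted: their median correction is +0.8 kcal/mol, and four of five run from 0.0 kcal/mol to +1.3 kcal/mol; here it lies inside that range.

For a further reaction of the class: its electronic barrier plus 0.8 kcal/mol, margin 0.8 kcal/mol: enough in at least four of five counted reactions.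

Here: 27.4 kcal/mol plus 0.8 kcal/mol makes 28.2 kcal/mol, against 28.0 kcal/mol computed: 0.2 kcal/mol apart, inside the margin.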